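The tert-butyl member is `CC(C)(C)[CH:5]=[N+:9]=[N-:6].FC(F)[C:8]#[CH:1]>>CC(C)(C)[C@H:5]1[N:9]=[N:6][C:8](C(F)F)=[CH:1]1`, and the acetyl member is `CC(=O)[CH:5]=[N+:9]=[N-:6].FC(F)[C:8]#[CH:1]>>CC(=O)[C@H:5]1[N:9]=[N:6][C:8](C(F)F)=[CH:1]1`. Read from left to right, both reactions drawn here are of one class: each is a 1,3-dipolar cycloaddition of a diazo compound to an alkyne.

The alkyne is the same in both reactions: a terminal alkyne with C1 as its bare end, holding one hydrogen, and C8 carrying a difluoromethyl group. The diazo part is the same as well. C5 holds one hydrogen and is double-bonded to N9, which bears the positive charge, and N9 is double-bonded to the end nitrogen N6, which bears the negative charge. In both members C5 bonds to C1 and N6 bonds to C8, so two bonds form and a ring of five atoms closes. Nothing breaks outright. C5-N9 drops to a single bond and C1-C8 drops to a double bond, while N9-N6 is drawn double on both sides. The one group that is changed sits on C5, directly on an atom that takes a new bond: the tert-butyl member has a tert-butyl group there, the acetyl member an acetyl group, joined through its carbonyl carbon. Each product is a five-membered ring of three carbons and two nitrogens. C5 ends up with four single bonds, to N9, C1, its hydrogen and the changed group, and C8 keeps the difluoromethyl group, with a double bond to C1.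

All barriers here are electronic energies in the gas phase; the geometries come from B3LYP-D3(BJ)/def2-SVP for both levels; no lower barrier is named where the two lie within 1.0 kcal/mol; either member's barrier starts from the separated molecules. The tert-butyl member's barrier stands at 10.7 kcal/mol and the acetyl member's at 16.7 kcal/mol at M06-2X/def2-TZVP; between the two lies a gap of 6.0 kcal/mol, the tert-butyl member being the lower. The tert-butyl member comes to a barrier of 9.5 kcal/mol at ωB97M-V/def2-TZVP, the acetyl member to one of 15.1 kcal/mol; the gap is 5.6 kcal/mol, and the lower barrier is the tert-butyl member's. The tert-butyl member's barrier moves by -1.2 kcal/mol from M06-2X/def2-TZVP to ωB97M-V/def2-TZVP, the acetyl member's by -1.6 kcal/mol; the acetyl member's barrier less the tert-butyl member's makes a gap of +6.0 kcal/mol before the change and of +5.6 kcal/mol after, a move of 0.4 kcal/mol. Taking the counted pairs of the class together, 329 pairs of 315 reactions, a single barrier moves by a median of 1.7 kcal/mol, the gap of a pair by a median of 0.2 kcal/mol, signs left aside; eight of ten gaps stay within 0.5 kcal/mol; 252 of the pairs have a gap that is called at M06-2X/def2-TZVP: at ωB97M-V/def2-TZVP the order is kept in 239 of these, turned round in none and too close to call in 13; this pair is one of those counted. With a further pair of the class in view, what the gap is at M06-2X/def2-TZVP serves as the estimate at ωB97M-V/def2-TZVP, and eight of ten stay within 0.5 kcal/mol of that; the barriers themselves move at least twice as far: 1.7 kcal/mol in the median against 0.2 kcal/mol; none of these numbers says how accurate either level is. The gap of this pair moves by 0.4 kcal/mol, which lies within the 0.5 kcal/mol that covers eight cases of ten; the order of the two holds, with the tert-butyl member the lower at M06-2X/def2-TZVP as at ωB97M-V/def2-TZVP.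

How often such an estimate holds was counted on some computed cases of the class; for further cases it may hold less often.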